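`C[C:1]1(C)[O:8][CH:3]=[C:5]1C#N>>C[C:1](C)=[C:5](C#N)[CH:3]=[O:8]`

`CCC(=O)[C:5]1=[CH:3][O:8][C:1]1(C)C>>CCC(=O)[C:5]([CH:3]=[O:8])=[C:1](C)C`

Each of the two reactions drawn here, read from left to right, is a four-electron ring opening of a 2H-oxete.

One change separates the two structures: the group on C5, a cyano group in the cyano member and a propanoyl group in the propanoyl member. Everything else in the two reactants is drawn alike. Each reactant is a four-membered ring of three carbons and one oxygen, with a carbon-carbon double bond in it. Going round the ring: C1 carries two methyl groups and is bonded to O8; O8 is bonded to C3, which carries a hydrogen; C3 is double-bonded to C5; C5 is bonded to C1.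

Both reactions run the same way as drawn. O8-C1 breaks and the ring opens. No bond forms between atoms that were apart in the reactant. O8-C3 rises to a double bond, C3-C5 drops to a single bond, and C5-C1 rises to a double bond.

The varied group sits directly on C5, next to C1, one end of the breaking bond. It stays on C5 and is drawn alike on both sides.

Both products are open chains. C3 is now an aldehyde carbon on C5, and C5 is double-bonded to C1, which keeps its two methyl groups. The propanoyl member's product thus holds a ketone and an aldehyde on C5, and the cyano member's holds a nitrile and an aldehyde.

The barriers are given in electronic energy, in the gas phase; the geometries come from B3LYP-D3(BJ)/def2-SVP for both levels; either member's barrier starts from the reactant at its lowest located minimum; a gap is called only where it is larger than 1.0 kcal/mol. At M06-2X/def2-TZVP, the cyano member has a barrier of 28.0 kcal/mol and the propanoyl member one of 26.1 kcal/mol: the two lie 1.9 kcal/mol apart, and the propanoyl member has the lower barrier. At ωB97M-V/def2-TZVP one finds a barrier of 25.3 kcal/mol for the cyano member and of 23.5 kcal/mol for the propanoyl member; between the two lies a gap of 1.8 kcal/mol, the propanoyl member being the lower. Going from M06-2X/def2-TZVP to ωB97M-V/def2-TZVP, the barrier of the cyano member moves by -2.7 kcal/mol, that of the propanoyl member by -2.6 kcal/mol; the gap between the two, counted as the propanoyl member's barrier less the cyano member's, changes from -1.9 kcal/mol to -1.8 kcal/mol, by 0.1 kcal/mol. Among 368 counted pairs that 264 reactions of the class form, a barrier's move has a median size of 2.6 kcal/mol, a gap's move one of 0.2 kcal/mol, and eight of ten gaps move by no more than 0.4 kcal/mol; among the 296 pairs with a called gap at M06-2X/def2-TZVP the order is the same at ωB97M-V/def2-TZVP for 288, the other way round for none and too close to call for 8; this pair is among those counted. Where a further pair of the class comes in, the gap at M06-2X/def2-TZVP stands for the gap at ωB97M-V/def2-TZVP, give or take 0.4 kcal/mol in eight cases of ten; the barriers themselves move at least twice as far: 2.6 kcal/mol in the median against 0.2 kcal/mol; these numbers leave aside how near either level comes to the truth. This pair's own move of the gap, 0.1 kcal/mol, lies within the 0.4 kcal/mol that covers eight cases of ten; the order of the two holds, with the propanoyl member the lower at M06-2X/def2-TZVP as at ωB97M-V/def2-TZVP.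

How often such an estimate holds was counted on some computed cases of the class; for further cases it may hold less often.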